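The reactant is an open chain: an aldimine carbon, a central carbon bearing two amino groups, and a terminal carbon carrying two hydroxyl groups and one hydrogen. The product is an amino acid with an aminomethyl group and a carboxylic acid group on the same central carbon. In `[H]/[N:1]=[CH:6]/C(N)(N)[CH:4](O)[OH:2]>>NC(N)([CH2:6][NH2:1])[C:4](O)=[O:2]` C6-H4 and N1-H2 form, C4-H4 and O2-H2 break, and the reacting atoms make a ring of six at the transition state.

Reactant end of the path, transition state, product end: in that order, the Wiberg orders (IAO basis, at B3LYP-D3(BJ)/def2-SVP) of the bonds that change: C6-H4 0.00, 0.24, 0.94; N1-H2 0.09, 0.70, 0.91; C4-H4 0.92, 0.59, 0.00; O2-H2 0.77, 0.18, 0.01; C4-O2 0.98, 1.32, 1.75; C6-N1 1.95, 1.51, 1.04.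

O2-H2 is the bond of one hydroxyl group on the terminal carbon, and C6-H4 joins the imine carbon to the hydrogen of that terminal carbon; in the calculation, at the transition state O2-H2, which breaks, has gone through 78% of its change in bond order, the most among the bonds that form or break, and C6-H4, which forms, through 26%, the least. Over the bonds that form or break (C6-H4, N1-H2, C4-H4 and O2-H2), and not over those that only change their order, the synchronicity at the transition state comes to 0.71; at 1 all of them would have gone through the same share of their change in bond order. The transition state has a single imaginary frequency of 988i cm-1; of the stretching of the four forming and breaking bonds in that mode C6-H4 makes up the largest share, 45%.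

Again reactant end, transition state, product end of the path: the named atoms' IAO charges, at B3LYP-D3(BJ)/def2-SVP, in e: H4 0.10, -0.01, 0.10; C4 0.29, 0.39, 0.50; O2 -0.57, -0.60, -0.46; H2 0.33, 0.29, 0.25; N1 -0.43, -0.39, -0.56; C6 0.05, 0.05, -0.14.

H4 is the one hydrogen bound to carbon among the two that change place, passing from the carbon with the two hydroxyl groups to the imine carbon, and of the three places it is at the transition state that H4 is most negative: by 0.11 e against the reactant end of the path, by 0.11 e against the product end. Added up over the changing bonds that end at one atom, the Wiberg orders at the reactant end of the path, at the transition state and at the product end come to: H4 (C6-H4 and C4-H4): 0.92, 0.83, 0.94, at the transition state neither lowest nor highest by as much as 0.10. Of every 100 named atoms, in the steps computed for this set as this one was, that have two or more changing bonds and are more negative at the transition state than at either end of the path, the sum of these bonds' orders is lowest at the transition state, by 0.10 or more against both ends, in 95, neither lowest nor highest by that much in 5, and highest in 0; H4 is one of the 5 in which it is neither.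

For this double transfer of H4 and H2 across the chain the computed path has a barrier of 50.6 kcal/mol in electronic energy above the minimum at the reactant end of the path at ωB97M-V/def2-TZVP//B3LYP-D3(BJ)/def2-SVP in the gas phase.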